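What exactly changes in this step, which atoms carry which groups, and how high is its barrier?

Start from the groups that the drawing places on and beside the reacting atoms: `C[C:4]1=[CH:2]C[CH:1]=[CH:3]1.O=C[C:5](Cl)=[CH2:6]>>C[C:4]1=[CH:3][C@H:1]2C[C@@H:2]1[C@:5](Cl)(C=O)[CH2:6]2`. As drawn, from left to right, this step is a Diels-Alder reaction.

The first molecule, the diene `C[C:4]1=[CH:2]C[CH:1]=[CH:3]1`, is a methylcyclopentadiene, a five-membered carbon ring. Its two double bonds are C2-C4 and C3-C1, and the single bond C4-C3 links them. The methyl group sits on C4, one of the two inner carbons of the diene; the other inner carbon, C3, bears one hydrogen. The two ends of the diene are C2 and C1. Each bears one hydrogen, and each is bonded to the ring's methylene carbon, which stands between them.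

The second molecule, `[CH2:6]=[C:5](Cl)C=O`, has its reacting double bond in C5-C6. C6 is a methylene end with two hydrogens, while C5 bears both the chlorine and the aldehyde group.

Now pair the ends. C2, the end beside the methyl-bearing C4, meets C5, and C2-C5 forms. The other end, C1, meets the methylene end, and C1-C6 forms. So two bonds form. C2-C4 drops to a single bond, C3-C1 drops to a single bond, and C5-C6 drops to a single bond, while C4-C3 rises to a double bond.

The product `C[C:4]1=[CH:3][C@H:1]2C[C@@H:2]1[C@:5](Cl)(C=O)[CH2:6]2` holds a new six-membered ring of C1, C3, C4, C2, C5 and C6, with the old methylene carbon as a one-carbon bridge between C1 and C2. C5 now bears chlorine, the aldehyde group, C2 and C6, and the methyl-bearing C4 is double-bonded to C3.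

Geometries from B3LYP-D3(BJ)/def2-SVP; on them electronic energies in the gas phase, barriers from the separated molecules. From B3LYP/def2-SVP to B3LYP-D3(BJ)/def2-SVP this step's barrier goes from 12.9 kcal/mol to 2.6 kcal/mol: by -10.3 kcal/mol. Over 3,831 steps of the class, computed alike, that change has a median of -10.5 kcal/mol; its middle eight tenths run from -12.3 kcal/mol to -9.0 kcal/mol: this step lies inside that span. For a next step of this class computed alike: add the class's median to the barrier at B3LYP/def2-SVP and allow for 1.8 kcal/mol: so near the sum came to the barrier at B3LYP-D3(BJ)/def2-SVP in eight of ten or more of these steps. For this step the sum is 2.4 kcal/mol and the barrier at B3LYP-D3(BJ)/def2-SVP 2.6 kcal/mol: 0.2 kcal/mol apart, within the allowance.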